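The two reactants, `Fc1cccc([C@@H:6]2[CH:2]=[CH:7][CH2:3]2)c1` and `[CH:7]1=[CH:2][C@H:6](Cc2ccccc2)[CH2:3]1`, are each drawn with a four-membered ring that holds one double bond. The saturated ring carbon C6 carries the group that varies: a 3-fluorophenyl ring bonded directly in one member, and a benzyl group in the other, where a methylene stands between the phenyl ring and C6. The change therefore sits on an atom that loses a bond. In both members C6-C3 breaks, C6-C2 rises to a double bond, C7-C3 rises to a double bond and C2-C7 drops to a single bond.

From these structures one would expect the group on C6 to act through the pi character developing at that carbon. The forecaster reasoned that a ring attached directly to C6 would overlap with the p orbital emerging there. The reactant would lack this stabilization with C6 still tetrahedral. The forecaster assumed that the meta fluorine would withdraw some electron density and leave the conjugation intact. The methylene of the benzyl member was thought to insulate its phenyl ring from C6. The benzyl group should then behave almost like a simple alkyl group. The forecaster concluded that the 3-fluorophenyl member would have the lower barrier, by a gap of the size that such conjugation might bring.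

Barriers are counted from the reactant at its lowest located minimum; unless something else is named they are given in electronic energy, in the gas phase, at ωB97M-V/def2-TZVP//B3LYP-D3(BJ)/def2-SVP. On the direction of the effect, the blind forecast that the 3-fluorophenyl member would have the lower barrier holds: the barrier in electronic energy above the reactant at its lowest located minimum at ωB97M-V/def2-TZVP//B3LYP-D3(BJ)/def2-SVP in the gas phase for the 3-fluorophenyl member, 31.6 kcal/mol, is lower than that for the benzyl member, 35.7 kcal/mol. The blind forecast of 3.0 kcal/mol for the gap by which the 3-fluorophenyl member would lie below the other, both barriers taken in electronic energy above the reactant at its lowest located minimum at ωB97M-V/def2-TZVP//B3LYP-D3(BJ)/def2-SVP in the gas phase, came out 1.1 kcal/mol too small, which counts as a hit. Set side by side in the calculation, the barrier in electronic energy above the reactant at its lowest located minimum at ωB97M-V/def2-TZVP//B3LYP-D3(BJ)/def2-SVP in the gas phase of the 3-fluorophenyl member lies 4.1 kcal/mol below that of the benzyl member.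

The varied group stands on C6, one end of the bond that breaks. The next atoms to ask about are C6 and C3. Charges are IAO charges and bond orders are Wiberg bond orders in the IAO basis, at B3LYP-D3(BJ)/def2-SVP. For these two atoms, the two members are about the same in the charge on C6 and the charge on C3, all at the transition state. As to where each saddle point stands along the path, the transition state is central in both members.

The step ends in the dienes `C=C/C=C/c1cccc(F)c1` and `C=C/C=C/Cc1ccccc1`. For the whole step, the reaction energy in electronic energy between the separate, relaxed molecules of the two sides at ωB97M-V/def2-TZVP//B3LYP-D3(BJ)/def2-SVP in the gas phase for the benzyl member, -9.8 kcal/mol, is higher than that for the 3-fluorophenyl member, -11.6 kcal/mol. A further pair of barriers stands beside these: the barrier in electronic energy above the reactant at its lowest located minimum at B3LYP-D3(BJ)/def2-SVP in the gas phase for the 3-fluorophenyl member, 27.6 kcal/mol, is lower than that for the benzyl member, 33.4 kcal/mol.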